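In `FC(F)[CH2:4][OH:7].FC(F)(F)c1cccc([N:5]=[CH2:3])c1>>FC(F)[CH:4]=[O:7].FC(F)(F)c1cccc([NH:5][CH3:3])c1` two bonds have to form, H4-C3 and H7-N5, and two have to break, H4-C4 and O7-H7. Carbon C4 of the alcohol gives up H4 and its oxygen O7 gives up H7, while the imine takes the former H4 on C3 and the former H7 on N5. C4-O7 rises to a double bond and C3-N5 drops to a single bond. As drawn, from left to right, this step is an uncatalysed transfer of two hydrogens from an alcohol to an imine.

The saddle point and the minima on both sides were optimised at B3LYP-D3(BJ)/def2-SVP in the gas phase, and every other level named here is a single point on those geometries. How high is the saddle point that joins the two sides? How far does that number differ from level to level?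

Unless something else is named, an energy here is an electronic energy at B3LYP-D3(BJ)/def2-SVP in the gas phase and a barrier is counted from the separated molecules. The step has a barrier of 16.0 kcal/mol above the separated molecules, in electronic energy at B3LYP-D3(BJ)/def2-SVP in the gas phase. One single point yields a barrier of 15.0 kcal/mol above the separated molecules, in electronic energy at PBE0-D3(BJ)/def2-SVP//B3LYP-D3(BJ)/def2-SVP in the gas phase. The next level in the series returns a barrier of 20.8 kcal/mol above the separated molecules, in electronic energy at ωB97X-D/def2-SVP//B3LYP-D3(BJ)/def2-SVP in the gas phase. A third single point comes to a barrier of 25.4 kcal/mol above the separated molecules, in electronic energy at M06-2X/6-31G(d)//B3LYP-D3(BJ)/def2-SVP in the gas phase. Its partner in the series, with a second basis set, gives a barrier of 28.8 kcal/mol above the separated molecules, in electronic energy at M06-2X/def2-TZVP//B3LYP-D3(BJ)/def2-SVP in the gas phase. The closing level of the series finds a barrier of 28.3 kcal/mol above the separated molecules, in electronic energy at ωB97M-V/def2-TZVP//B3LYP-D3(BJ)/def2-SVP in the gas phase.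

What separates the two sides of the equation? Taken in the same order of levels, the step opens with a reaction energy of -6.2 kcal/mol between the separate, relaxed molecules of the two sides, in electronic energy at B3LYP-D3(BJ)/def2-SVP in the gas phase. Then comes a reaction energy of -6.8 kcal/mol between the separate, relaxed molecules of the two sides, in electronic energy at PBE0-D3(BJ)/def2-SVP//B3LYP-D3(BJ)/def2-SVP in the gas phase. The next value is a reaction energy of -7.2 kcal/mol between the separate, relaxed molecules of the two sides, in electronic energy at ωB97X-D/def2-SVP//B3LYP-D3(BJ)/def2-SVP in the gas phase. The series continues with a reaction energy of -3.7 kcal/mol between the separate, relaxed molecules of the two sides, in electronic energy at M06-2X/6-31G(d)//B3LYP-D3(BJ)/def2-SVP in the gas phase. Its neighbour is a reaction energy of -2.4 kcal/mol between the separate, relaxed molecules of the two sides, in electronic energy at M06-2X/def2-TZVP//B3LYP-D3(BJ)/def2-SVP in the gas phase. The series closes with a reaction energy of -3.6 kcal/mol between the separate, relaxed molecules of the two sides, in electronic energy at ωB97M-V/def2-TZVP//B3LYP-D3(BJ)/def2-SVP in the gas phase.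

How large is each difference in the barrier, counted against the level of the geometry? Taking the levels once again in order, set against B3LYP-D3(BJ)/def2-SVP, PBE0-D3(BJ)/def2-SVP//B3LYP-D3(BJ)/def2-SVP moves the barrier, counted from the separated molecules, by 1.0 kcal/mol: the two values count as about the same; both barriers are in electronic energy in the gas phase. Then, set against B3LYP-D3(BJ)/def2-SVP, ωB97X-D/def2-SVP//B3LYP-D3(BJ)/def2-SVP raises the barrier, counted from the separated molecules, by 4.8 kcal/mol; both barriers are in electronic energy in the gas phase. For the next level in the series, set against B3LYP-D3(BJ)/def2-SVP, M06-2X/6-31G(d)//B3LYP-D3(BJ)/def2-SVP raises the barrier, counted from the separated molecules, by 9.4 kcal/mol; both barriers are in electronic energy in the gas phase. With the second basis set, set against B3LYP-D3(BJ)/def2-SVP, M06-2X/def2-TZVP//B3LYP-D3(BJ)/def2-SVP raises the barrier, counted from the separated molecules, by 12.8 kcal/mol; both barriers are in electronic energy in the gas phase. Finally, set against B3LYP-D3(BJ)/def2-SVP, ωB97M-V/def2-TZVP//B3LYP-D3(BJ)/def2-SVP raises the barrier, counted from the separated molecules, by 12.3 kcal/mol; both barriers are in electronic energy in the gas phase.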